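In `C[C:9](O)=[O:1].[H]/N=[CH:6]\[CH:8]=O>>[H]/N=[CH:6]\[C:9](C)(O)[O:1][CH:8]=O`, the left-hand molecule is acetic acid: C9 is its carboxyl carbon, bearing a methyl group and a hydroxyl group and double-bonded to O1. The second molecule is a two-carbon chain with an imine at one end and an aldehyde at the other. C6 is the imine carbon, with one hydrogen and a double bond to a nitrogen that carries a hydrogen. C8 is the aldehyde carbon, with one hydrogen and a double bond to its own oxygen. The steps of one class all share one pattern of changing bonds between the same elements; in this step a carbon-carbon bond forms, a carbon-oxygen bond forms, a carbon-carbon bond breaks and a carbon-oxygen double bond becomes a single bond; the members are steps that start from two molecules, taken from a public data set and computed anew. Membership goes by the changing bonds and by which of them share an atom, not by what else the molecules bear; the largest member has 10 non-hydrogen atoms.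

Which bonds change, and between which atoms? C9-C6 forms, joining the carboxyl carbon to the imine carbon. O1-C8 forms, joining the acid's carbonyl oxygen to the aldehyde carbon. C8-C6 breaks, and C9-O1 drops to a single bond. At the saddle point the reacting atoms C9, C6, C8 and O1 form a ring of four atoms.

What is new in the product? C9 now bears the methyl group, the hydroxyl group, C6 and O1. O1 now links C9 to C8, as the oxygen of a formate ester. C6 now has C9 as its carbon neighbour in place of C8.

Electronic energies in the gas phase, barriers from the separated molecules; both levels on geometries from B3LYP-D3(BJ)/def2-SVP.

The barrier of this step: 70.8 kcal/mol at B3LYP/def2-SVP; 65.5 kcal/mol at B3LYP-D3(BJ)/def2-SVP; the move, -5.3 kcal/mol. The class's own record, 73 steps computed alike: a median move of -5.4 kcal/mol, eight of ten from -7.3 kcal/mol to -4.3 kcal/mol: this step lies inside that span. Take the barrier at B3LYP/def2-SVP of a next step computed alike and add the median of its class; the barrier at B3LYP-D3(BJ)/def2-SVP should lie within 1.9 kcal/mol of that: it held in eight of ten or more of these steps. Taken as it is, this step's barrier at B3LYP/def2-SVP misses the one at B3LYP-D3(BJ)/def2-SVP by 5.3 kcal/mol; the class's median added gives a sum of 65.4 kcal/mol, 0.1 kcal/mol away: within the allowance. The 73 steps counted include this step.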